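`C[C:7]1=[C:9](c2ccccn2)[CH2:3]O[CH2:6]1`

C3 and C6 are the two reacting carbons, and the ring oxygen stands between them. C3 bears H3 and C6 bears H6. Next to C3 stands C9, which carries a pyridyl ring; next to C6 stands C7, which carries a methyl group. C7 and C9 share the ring's double bond.

As drawn, the reaction is `C[C:7]1=[C:9](c2ccccn2)[CH2:3]O[CH2:6]1>>C[c:7]1[c:9](-c2ccccn2)[cH:3]o[cH:6]1.[H][H]`. As drawn, from left to right, this step is a loss of dihydrogen from a five-membered ring (a 1,4-elimination across the ring). The bonds H3-C3 and C6-H6 break, and the new bond H3-H6 forms. In the ring as drawn on the right, C3-C9 and C7-C6 gain double-bond character, and C9-C7 drops to a single bond.

From these structures one would expect the two hydrogens to leave in a single concerted event. The forecaster reasoned that C3 and C6 were nearly equivalent, since both flanked the oxygen and both had one neighbour in the double bond. It reasoned that the pyridyl side and the methyl side made only a small asymmetry. The two carbon-hydrogen bonds should therefore change together, and the new bond should form in the same single stage. The transition state should be central, with both bonds to carbon stretched to a like degree. The forecaster judged that two strong carbon-hydrogen bonds would have to break while the new bond was only partly developed at the saddle point. The forecaster expected conjugation with the pyridyl ring to take a little off the cost of that barrier.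

The path can now be followed. Energies are given in electronic energy at B3LYP-D3(BJ)/def2-SVP in the gas phase, unless something else is named, and a barrier is counted from the minimum at the reactant end of the path. The bond orders are of Wiberg's kind, in the IAO basis.

Where does the transition state lie? The transition state comes at 38% of the stretch of the path in which the bonds change. Attention goes to H3 and H6 and their carbons C3 and C6, and at 38% of the stretch of the path in which the bonds change the electronic energy at B3LYP-D3(BJ)/def2-SVP in the gas phase is 51.4 kcal/mol above the minimum at the reactant end of the path, with H3-H6 at 1.06 Å (bond order 0.42), H3-C3 at 1.50 Å (0.47), C6-H6 at 1.52 Å (0.45). The blind forecast that the transition state would be central holds: the three forming and breaking bonds have made 48% of their change in bond order at the transition state, on average: by that measure (under 40% early, over 60% late) it is central; where it lies on the way, in per cent of the stretch, is another measure.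

How do the two bonds to carbon stand against each other at that saddle point? At the transition state, C6-H6 and H3-C3 are about equally far along.

And along the whole path, do C6-H6 and H3-C3 change side by side or one after the other? Along the path C6-H6 and H3-C3 change together. As to the sequence, the blind forecast that the two bonds would change together along the path is left without a verdict here. The forecast that the path would run in one stage holds: along the path the bonds change in one stage.

How high is the climb? The calculation gives a barrier in electronic energy above the minimum at the reactant end of the path at ωB97M-V/def2-TZVP//B3LYP-D3(BJ)/def2-SVP in the gas phase that comes to 54.4 kcal/mol. The path itself has a barrier in electronic energy above the minimum at the reactant end of the path at B3LYP-D3(BJ)/def2-SVP in the gas phase that comes to 51.4 kcal/mol. The blind forecast of 62.0 kcal/mol for the barrier in electronic energy above the minimum at the reactant end of the path at B3LYP-D3(BJ)/def2-SVP in the gas phase was 10.6 kcal/mol too high.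

Then H3-H6 is the bond to look at, and at 71% of the stretch of the path in which the bonds change the electronic energy at B3LYP-D3(BJ)/def2-SVP in the gas phase is 37.1 kcal/mol above the minimum at the reactant end of the path, with H3-H6 at 0.79 Å (bond order 0.84), H3-C3 at 1.86 Å (0.12), C6-H6 at 1.88 Å (0.11). The point at 71% of that stretch is not the path's end: its energy stands 23.8 kcal/mol above the minimum at the product end of the path. The step has a reaction energy in electronic energy between the minima at the two ends of the path at B3LYP-D3(BJ)/def2-SVP in the gas phase that comes to 13.3 kcal/mol.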